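`[Pd:2]([C@H:5]([CH2:1]c1ncc(-c2c(F)cccc2F)n1-c1ccc(Cl)cc1)C(=O)OC)([Cl:4])<-[P:6](C(C)(C)C)(C)C(C)(C)C`

The imidazole ring, with the chlorophenyl group on its nitrogen and the difluorophenyl group on a neighbouring carbon, and the methyl ester ride through this step untouched. The whole change sits at the link C1-C5 between imidazole and ester, drawn here: `[Pd:2]([C@H:5]([CH2:1]c1ncc(-c2c(F)cccc2F)n1-c1ccc(Cl)cc1)C(=O)OC)([Cl:4])<-[P:6](C(C)(C)C)(C)C(C)(C)C>>[PdH:2]<-1(<-[CH:5](=[CH:1]1c1ncc(n1-c1ccc(Cl)cc1)-c1c(F)cccc1F)C(OC)=O)(<-[P:6](C(C)(C)C)(C)C(C)(C)C)[Cl:4]`

What happens here is a beta-hydride elimination at palladium. One convention helps in reading the drawing. An arrow shows a ligand atom that lends electrons to the metal, and arrows from neighbouring carbons stand for one side-on hold. Both energies and geometries were produced by OrbMol v2, a neural network potential. Begin with the metal. At the start Pd2 carries di-tert-butylmethylphosphine and chloride. C5, which bears the ester, is bonded to Pd2 as well, and C1 carries the imidazole. Then come the atoms that move. As drawn, Pd2-H1 forms, and C1-H1 breaks; C1 joins Pd2 as part of the bound alkene.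

The drawing leaves some matters open. What is H1 doing before it travels? At the start H1 and C1 are held by Pd2 in an agostic contact, which the drawing does not show. How are the groups placed around Pd2? On Pd2, C5 lies opposite P6 at the start and the former H1 opposite Cl4 at the end, and no rearranged form was computed. Which way do the ester and the imidazole face once the alkene has formed? At the end the two groups on the bound alkene stand on opposite sides of the double bond.

Now the shape along the path, with the travelling hydrogen first. At the outset C1-H1 is 1.25 Å, at the top 1.64 Å. Pd2-H1 is 1.56 Å at the top and 1.54 Å at the finish. The carbons on the metal follow. Pd2-C1 moves from 2.26 Å at the outset to 2.23 Å at the top. At the top Pd2-C5 stands at 2.15 Å; it is 2.05 Å at the outset and 2.29 Å at the finish. The link between these carbons comes next. At the outset C5-C1 is 1.47 Å, at the top 1.41 Å, at the finish 1.36 Å. The ligands that stay on the metal take part too. At the outset Pd2-P6 is 2.34 Å, at the top 2.30 Å, at the finish 2.25 Å. Pd2-Cl4 passes from 2.31 Å at the outset to 2.35 Å at the top and to 2.39 Å at the finish. One angle places the hydrogen against the phosphorus. At the top the angle P6-Pd2-H1 is 86°, at the finish 77°.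

Energies end the walk. OrbMol v2 imitates ωB97M-V/def2-TZVPD; a small network trained at this level on like steps corrected its electronic energies. The values below stand on that corrected footing. Numbers mean gas-phase electronic energy, counted from the starting minimum. The step has an activation barrier of 1.9 kcal/mol. The barrier belongs to a single initial conformer. The step ends 2.6 kcal/mol below its start. One barrier of the step, forward or back, lies near the method's error. Electronic energies hold no zero-point energy, and a hydrogen moves in this step. Just this step of the cycle was computed.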